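Note to self: redo this one from the drawing alone. Start with what sits on the reacting atoms in `Cc1ccc([NH2+:6][BH3-:7])cc1.C[CH:1]=[O:3]>>Cc1ccc([NH:6][BH2:7])cc1.C[CH2:1][OH:3]`. In the left-hand partner, `[BH3-:7][NH2+:6]c1ccc(C)cc1`, nitrogen N6 carries the aryl ring, boron B7 and two hydrogens, one of them named H6. The ring has a methyl group para to N6. B7 carries three hydrogens, one of them named H7, and it has no carbon group on it. As drawn, N6 has a formal plus charge and B7 a formal minus charge. The other partner, `C[CH:1]=[O:3]`, is acetaldehyde: C1 bears a methyl group and one hydrogen and is double-bonded to O3, and O3 bears nothing further. The step drawn here, read from left to right, is a transfer of two hydrogens from an amine borane to a carbonyl group.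

Now the bookkeeping, atom by atom. Two bonds form and two break. H6 starts on N6 and ends on O3: H6-N6 breaks and H6-O3 forms. H7 starts on B7 and ends on C1: B7-H7 breaks and H7-C1 forms. The two hydrogens leave neighbouring atoms, N6 and B7, and arrive at neighbouring atoms, O3 and C1. C1-O3 drops to a single bond. On the alcohol side that gives ethanol, `C[CH2:1][OH:3]`, where C1 carries the methyl group, its original hydrogen, the former H7 and O3, and O3 carries the former H6. On the other side stands `[BH2:7][NH:6]c1ccc(C)cc1`. There N6 keeps the aryl ring and one hydrogen, and B7 keeps two hydrogens. B7-N6 is drawn as a single bond on both sides of the arrow, and in this product neither N6 nor B7 has a formal charge. The aryl ring, its methyl group and the methyl group on C1 appear unchanged on the right-hand side of the arrow.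

Counted from the complex of the two partners, the energies are electronic, at B3LYP-D3(BJ)/def2-SVP in the gas phase; how far a bond has come is measured by the share made of its change in Wiberg bond order from end to end of the path. 11.0 kcal/mol up to the saddle point, -20.4 kcal/mol from end to end of the path. The saddle point in numbers: H6-O3 1.36 Å (bond order 0.30), H7-C1 1.39 Å (bond order 0.42), H6-N6 1.15 Å (bond order 0.59) and B7-H7 1.36 Å (bond order 0.52). On the mean the four forming and breaking bonds have come 37% of their way at the saddle point; the 235 steps of its class computed alike show a median of 38%, eight of ten between 34% and 40%: this step lies inside that span. Cut in two at their median reaction energy, -17.5 kcal/mol, these steps part so: the more downhill half has its saddle points at a median of 36%, the other half at 39%: in this class the bonds have come less far at the saddle points of the more downhill steps; this step is of the more downhill half. Beside two other classes computed alike, from the most downhill on, each with its median reaction energy and the median of how far the bonds have come at its saddle points: 3,936 steps of the kind a Diels-Alder reaction: -35.1 kcal/mol, 35%; this step's own class, 235 steps: -17.5 kcal/mol, 38%; 46 steps of the kind a five-centre loss of nitrous acid from a nitroalkane: +17.8 kcal/mol, 61%. Within 4 points of the median of this step's class: there lie eight of ten or more of its steps, and so much a next step of the class has to allow for; less far the more downhill that next step is.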